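`CCC[C:2]#[N+:7][S-:9].CS[CH:1]=[CH2:3]`

Student: What does putting a methylcarbamoyl group on C1, in place of a methylthio group, do to this ring closure?

Tutor: Start with what the drawings show. The methylthio reaction is `CCC[C:2]#[N+:7][S-:9].CS[CH:1]=[CH2:3]>>CCC[C:2]1=[N:7][S:9][C@H:1](SC)[CH2:3]1`. The dipole `CCC[C:2]#[N+:7][S-:9]` serves in both members: a propyl chain on C2, then N7, then S9 at the end. Its partner is either `[CH2:3]=[CH:1]SC` or `[CH2:3]=[CH:1]C(=O)NC`. In each partner C3 is a bare methylene end. C1 carries the group that varies, and C1 is itself an atom that gains a bond: S9-C1 forms at this end, and C2-C3 forms at the other. The product of the methylthio member, `CCCC1=NS[C@H](SC)C1`, is a five-membered ring.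

From the structures alone, a forecaster expected the methylcarbamoyl group to withdraw electron density through conjugation and to lower the empty orbital of its alkene. It reasoned that this dipole would respond most strongly to such a lowered orbital. It also expected the double bond of that alkene to be easier to distort. The forecaster reasoned that the methylthio group would raise the filled orbital of its alkene and would help C3 attack C2. It expected little help from that group for the bond to C1. The forecaster concluded that the methylcarbamoyl member would have the lower barrier. It expected a moderate gap because the dipole could work through either orbital pairing and the methylthio partner would gain through the other one.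

What follows is electronic energy at ωB97M-V/def2-TZVP on geometries from B3LYP-D3(BJ)/def2-SVP in the gas phase wherever nothing else is named, with each barrier counted from the separated molecules. The blind forecast that the methylcarbamoyl member would have the lower barrier holds: the barrier in electronic energy above the separated molecules at ωB97M-V/def2-TZVP//B3LYP-D3(BJ)/def2-SVP in the gas phase for the methylcarbamoyl member, 4.8 kcal/mol, is lower than that for the methylthio member, 7.3 kcal/mol. On the size of the difference, the blind forecast of 2.0 kcal/mol for the gap by which the methylcarbamoyl member would lie below the other, both barriers taken in electronic energy above the separated molecules at ωB97M-V/def2-TZVP//B3LYP-D3(BJ)/def2-SVP in the gas phase, came out 0.5 kcal/mol too small, which counts as a hit. The barrier in electronic energy above the separated molecules at ωB97M-V/def2-TZVP//B3LYP-D3(BJ)/def2-SVP in the gas phase of the methylcarbamoyl member lies 2.5 kcal/mol below that of the methylthio member.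

Now look inside each transition state. Charges are IAO charges and bond orders are Wiberg bond orders in the IAO basis, at B3LYP-D3(BJ)/def2-SVP. The varied group stands on C1. The bond to ask about next is S9-C1. S9-C1 at the transition state of the methylcarbamoyl member, 2.81 Å, is shorter than that bond at the transition state of the methylthio member, 2.98 Å. Then comes C2-C3: the methylthio member has C2-C3 at 2.15 Å at the transition state of the methylthio member, and the methylcarbamoyl member has C2-C3 at 2.18 Å at the transition state of the methylcarbamoyl member. The transition state is early in both members.

Charges come next, beginning at C1. The charge on C1 at the transition state of the methylcarbamoyl member, -0.19 e, is more positive than that at the transition state of the methylthio member, -0.24 e. Across the forming bond, the charge on S9 at the transition state of the methylthio member, -0.08 e, is more negative than that at the transition state of the methylcarbamoyl member, 0.00 e. At the other alkene carbon, the charge on C3 at the transition state of the methylcarbamoyl member, -0.28 e, is more positive than that at the transition state of the methylthio member, -0.32 e. At the dipole carbon, the charge on C2 at the transition state of the methylthio member, 0.12 e, and that at the transition state of the methylcarbamoyl member, 0.13 e, are about the same.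

The step ends in the ring, and the reaction energy in electronic energy between the separate, relaxed molecules of the two sides at ωB97M-V/def2-TZVP//B3LYP-D3(BJ)/def2-SVP in the gas phase for the methylcarbamoyl member, -52.8 kcal/mol, is lower than that for the methylthio member, -51.4 kcal/mol. The same geometries carry a second pair of barriers: the barrier in electronic energy above the separated molecules at B3LYP-D3(BJ)/def2-SVP in the gas phase for the methylcarbamoyl member, -1.3 kcal/mol, is lower than that for the methylthio member, 0.4 kcal/mol.

Which way does the barrier go with the S9-C1 distance at the transition state?

In this pair the lower barrier in electronic energy above the separated molecules at ωB97M-V/def2-TZVP//B3LYP-D3(BJ)/def2-SVP in the gas phase goes with the shorter S9-C1 distance at the transition state.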